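`COc1cccc([C:8]2=[CH:5][C@@H:4](C)[N:2]=[N:1][CH2:7]2)c1`

Look at the ring before anything else. C8 carries the meta-methoxyphenyl group and is joined by a ring double bond to C5, which carries only a hydrogen. C4, the next ring atom along from C5, bears the methyl group and one hydrogen and is tied to N2. C7 is a plain methylene between C8 and N1, and N1 and N2 share a double bond. That makes a six-membered ring with the two nitrogens side by side, each held to one carbon at its outer end. The aryl group and the methyl group both stand on carbon, and neither nitrogen has a substituent beyond the ring.

Written out, the change is `COc1cccc([C:8]2=[CH:5][C@@H:4](C)[N:2]=[N:1][CH2:7]2)c1>>COc1cccc([C:8](/[CH:5]=[CH:4]/C)=[CH2:7])c1.[N:2]#[N:1]`.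

The step drawn here, read from left to right, is a retro-Diels-Alder loss of dinitrogen from a 3,6-dihydropyridazine to a diene.

Bond by bond, C4-N2 breaks and C7-N1 breaks, and the two nitrogens leave as dinitrogen. C4-C5 rises to a double bond, C8-C7 rises to a double bond, N1-N2 rises to a triple bond, and C5-C8 drops to a single bond. The aryl group ends up on an inner carbon of the diene, C7 becomes a terminal methylene, and the stereocentre at C4 is gone.

For a chemist who wants that diene, the questions are plain. How high is the barrier to losing the nitrogen? Counted from what? And does the figure stay put when the level of theory changes?

The level is ωB97M-V/def2-TZVP//B3LYP-D3(BJ)/def2-SVP in the gas phase and the energies are given in electronic energy, unless something else is named; a barrier is counted from the reactant at its lowest located minimum.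

For this step the calculation arrives at a barrier of 12.5 kcal/mol in electronic energy above the reactant at its lowest located minimum at ωB97M-V/def2-TZVP//B3LYP-D3(BJ)/def2-SVP in the gas phase.

The reactant is one molecule on its own. The path also has a reactant end of its own, and a barrier can be counted from that point as well. That count gives a barrier of 12.5 kcal/mol in electronic energy above the minimum at the reactant end of the path at ωB97M-V/def2-TZVP//B3LYP-D3(BJ)/def2-SVP in the gas phase.

Now keep the structures as they are and change only the way the energy is worked out.

With the saddle point and the minima on both sides kept as optimised at B3LYP-D3(BJ)/def2-SVP, the barrier in electronic energy above the reactant at its lowest located minimum in the gas phase comes to 9.2 kcal/mol at B3LYP-D3(BJ)/def2-SVP, 8.4 kcal/mol at B3LYP/6-31G(d), 12.9 kcal/mol at PBE0-D3(BJ)/def2-SVP, 14.7 kcal/mol at ωB97X-D/def2-SVP and 12.5 kcal/mol at ωB97M-V/def2-TZVP.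

How far does each of the other levels move the number away from the one behind the geometries? Three of them can be set against it directly.

Starting with the first of these, set against B3LYP-D3(BJ)/def2-SVP, B3LYP/6-31G(d)//B3LYP-D3(BJ)/def2-SVP moves the barrier, counted from the reactant at its lowest located minimum, by 0.8 kcal/mol, which counts as about the same, both in electronic energy in the gas phase.

Next, set against B3LYP-D3(BJ)/def2-SVP, PBE0-D3(BJ)/def2-SVP//B3LYP-D3(BJ)/def2-SVP raises the barrier, counted from the reactant at its lowest located minimum, by 3.8 kcal/mol, both in electronic energy in the gas phase.

Then, for the third, set against B3LYP-D3(BJ)/def2-SVP, ωB97X-D/def2-SVP//B3LYP-D3(BJ)/def2-SVP raises the barrier, counted from the reactant at its lowest located minimum, by 5.6 kcal/mol, both in electronic energy in the gas phase.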